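`C[C@H:2]1[CH:4]=[C:3]([N+](=O)[O-])[O:9]1`

A methyl group and a hydrogen sit on C2, and a nitro group sits on C3, in the reaction `C[C@H:2]1[CH:4]=[C:3]([N+](=O)[O-])[O:9]1>>C/[CH:2]=[CH:4]/[C:3]([N+](=O)[O-])=[O:9]`. The step drawn here, read from left to right, is a four-electron ring opening of a 2H-oxete.

What is the reactant? It is a ring of four atoms. O9 links C2 and C3, and C4 completes the ring between those two carbons. C2 is the one saturated ring carbon and, as drawn, a stereocentre: it has bonds to O9 and C4 besides its methyl group and its hydrogen. C3 and C4 are joined by the ring's double bond. C3 is bonded to O9 and to the nitrogen of the nitro group, and C4 bears a single hydrogen. The nitro group is drawn with a positive nitrogen and a negative oxygen, and it stays on C3 from left to right.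

Which bonds change? All of them lie in the ring. O9-C2 breaks. O9-C3 rises to a double bond. C4-C2 rises to a double bond. C3-C4 drops to a single bond.

What is new in the product? It is an open chain. C3 is now a carbonyl carbon with O9 as its oxygen, and it bears the nitro group. C2 and C4 are joined by the new double bond and each bears one hydrogen, C2 with its methyl group beside it. The methyl group and C3 are drawn trans across that bond, and C2 is no longer a stereocentre.

On geometries from B3LYP-D3(BJ)/def2-SVP throughout: electronic energies in the gas phase, with barriers from the reactant at its lowest located minimum. This step's barrier is 20.2 kcal/mol at B3LYP/def2-SVP and 19.9 kcal/mol at B3LYP-D3(BJ)/def2-SVP: it moves by -0.3 kcal/mol. Over 206 steps of the class, computed alike, that change has a median of -0.5 kcal/mol; its middle eight tenths run from -0.9 kcal/mol to 0.0 kcal/mol: this step lies inside that span. The class's median move, -0.5 kcal/mol, is small: what counts on a next step of this class computed alike is the allowance: the barrier at B3LYP/def2-SVP with the median added came within 0.5 kcal/mol of the barrier at B3LYP-D3(BJ)/def2-SVP in eight of ten or more of these steps. For this step the sum is 19.7 kcal/mol and the barrier at B3LYP-D3(BJ)/def2-SVP 19.9 kcal/mol: 0.2 kcal/mol apart, within the allowance.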